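The case is the addition of `N#COO` across the double bond of `C/C=C\C` to give `CC(C#N)C(C)OO`; with labels, `C/[CH:8]=[CH:7]\C.N#[C:9][O:4]O>>C[CH:8]([O:4]O)[CH:7](C)[C:9]#N`. As drawn, the alkene is symmetric. C7 and C8 each carry one hydrogen and one methyl group, and the two methyl groups stand on the same side of the double bond. In the other partner, C9 is the carbon of a cyano group, and it is bonded to O4. O4 in turn is bonded to a second oxygen, which bears a hydrogen. In the product, C9 sits on C7 and O4 sits on C8. Two new bonds are therefore needed, C7-C9 forms and C8-O4 forms, while O4-C9 breaks. C7-C8 drops to a single bond. The reacting atoms C7, C8, O4 and C9 make up a ring of four atoms at the transition state.

A forecaster who saw only these structures reasoned from the cyano group on O4. The forecaster thought that this group pulls electrons from O4 and can leave it, so that O4 should act as an electrophile toward the double bond. The forecaster assumed that the two methyl groups would help the alkene to attack and to bear positive charge. The path was expected to open with C8 bonding to O4, and this new bond should push the cyano fragment off. For that reason the forecaster placed the change of C8-O4 before that of O4-C9. The link between C7 and C9 was expected only beyond the transition state, so the forecaster pictured a path in two stages over one barrier. The forecaster argued that the four-membered arrangement and the unsupported separation of charge should cost energy, and that the methyl groups and the leaving group should limit that cost. The transition state was expected to be central.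

Two conventions apply to what comes next. For the energies, barriers are counted from the complex of the two partners; unless something else is named they are given in electronic energy, in the gas phase, at B3LYP-D3(BJ)/def2-SVP. For the bonds, the bond orders are of Wiberg's kind, in the IAO basis.

The place to look on the reactant side is the ring of reacting atoms, and above all the two contacts of the alkene carbons: at 25% of the stretch of the path in which the bonds change the electronic energy at B3LYP-D3(BJ)/def2-SVP in the gas phase is 28.6 kcal/mol above the complex of the two partners, with C7-C9 at 1.91 Å (bond order 0.39), C8-O4 at 2.17 Å (0.13), O4-C9 at 1.39 Å (0.97). The top of the path comes next, and the calculation places there a barrier of 34.4 kcal/mol in electronic energy above the complex of the two partners at B3LYP-D3(BJ)/def2-SVP in the gas phase. A single-point energy on the same geometry yields a barrier of 39.6 kcal/mol in electronic energy above the complex of the two partners at ωB97M-V/def2-TZVP//B3LYP-D3(BJ)/def2-SVP in the gas phase. On the height, the blind forecast of 28.0 kcal/mol for the barrier in electronic energy above the complex of the two partners at B3LYP-D3(BJ)/def2-SVP in the gas phase lies 6.4 kcal/mol under the calculated value. The blind forecast that the transition state would be central holds: judged by how far the bond changes have come, the transition state is central.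

What remains is the sequence of the bond changes. Between the two new bonds, along the path C8-O4 lags behind C7-C9. The forecast that C8-O4 would form first, and C7-C9 only beyond the transition state, does not hold. For the bond to oxygen and the bond that is given up, the blind forecast that C8-O4 would change before O4-C9 along the path stays open: the calculation does not settle it. As to the course of the whole path, the forecast that the path would run in two stages does not hold: along the path the bonds change in one stage.

The last thing to look at is the product side, where the link between O4 and C9 is the one to watch: at 98% of the stretch of the path in which the bonds change the electronic energy at B3LYP-D3(BJ)/def2-SVP in the gas phase is 0.4 kcal/mol above the complex of the two partners, with C7-C9 at 1.49 Å (bond order 1.00), C8-O4 at 1.48 Å (0.90), O4-C9 at 2.02 Å (0.10).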